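Start with what the forecaster could see: the structures, the bonds that change, the level of theory, the medium and the question asked. It saw no number from the calculation, and you should keep that in mind as we go. Here is the step it looked at: `COC(=O)C[CH-:9][S@@+:4](C)[C:6](C)(C)[CH3:5]>>COC(=O)C[CH2:9][S:4]C.C[C:6](C)=[CH2:5]`

As drawn, from left to right, this step is an alpha',beta elimination of a free sulfonium ylide over five centres, the ylide carbon taking the beta hydrogen, giving an alkene and a sulfide.

Read the left side with me. C9 carries the formal negative charge, and S4, bonded directly to it, carries the formal positive one. S4 also holds a methyl group and C6, the central carbon of a tert-butyl group. C5 is one of the methyl carbons of that group, and H5 is one of its hydrogens. An ester group stands one methylene carbon away from C9. Now read the right side. The former H5 is bonded to C9 in the sulfide, and C5 and C6 have left in the alkene. So H5-C9 forms, H5-C5 breaks, C6-S4 breaks, and C5-C6 rises to a double bond.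

What did the forecaster make of this? The forecaster reasoned that the ester group would make C9 a weaker base. It expected H5 to stand roughly midway between C5 and C9 at the transition state. H5-C5 should be stretched somewhat less than H5-C9 is long, since the hydrogen would be moving toward a moderate base. The forecaster concluded that the transition state would be central. For the barrier, the weaker base was expected to raise the cost of moving the proton. The forecaster reasoned that the tertiary carbon C6 would make C6-S4 a weak bond to break. It judged that these two effects would balance out at one figure for the barrier.

Now open the calculation. Is there a proper saddle point? The optimised structure has a single imaginary frequency of 364i cm-1. What moves in that mode? Of the stretching of the three forming and breaking bonds in the imaginary mode, H5-C9 makes up 76%.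

Take the hydrogen next, and look at its distance to the ylide carbon. The computed structure places H5-C9 at 1.73 Å at the transition state. The forecast of 1.42 Å for H5-C9 is 0.31 Å shorter than the calculated value.

Turn to the other side of the hydrogen, where the calculation has H5-C5 at 1.20 Å. The forecast of 1.36 Å for H5-C5 is 0.16 Å longer than the calculated value.

And the sulfur side? Compare C6-S4 at 1.95 Å at the reactant end of the path with C6-S4 at 2.42 Å at the transition state. The same saddle point also has an angle H5-C5-C6-S4 of 8° at the transition state.

Turn now to bond orders and charges: by bond order is meant the Wiberg bond order in the IAO basis, by charge the IAO charge, at B3LYP-D3(BJ)/def2-SVP. The two bonds to the hydrogen show H5-C9 with a bond order of 0.24 at the transition state and H5-C5 with a bond order of 0.71. Among the heavy atoms you find C6-S4 with a bond order of 0.38 and C5-C6 with a bond order of 1.21. Set two charges beside their starting values as well: for the ylide carbon, C9 with a charge of -0.64 e at the reactant end of the path and C9 with a charge of -0.47 e at the transition state, and for the sulfur, S4 with a charge of 0.69 e at the reactant end of the path and S4 with a charge of 0.41 e at the transition state.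

How far along is each bond, then? H5-C9 has covered 25% of the way to its product bond order, and H5-C5 has covered 26% of the way to its product bond order. C6-S4 has covered 47% of the way to its product bond order. On average the three forming and breaking bonds stand at 33% of their change in bond order, and the structure has a synchronicity of 0.78 at the transition state. The blind forecast that the transition state would be central does not hold: this is an early transition state.

That leaves the energies, and you need their convention before any figure: energies are given in electronic energy at ωB97M-V/def2-TZVP//B3LYP-D3(BJ)/def2-SVP in the gas phase and a barrier is counted from the minimum at the reactant end of the path, unless something else is named. Across the whole step the calculation gives a -34.2 kcal/mol reaction energy at ωB97M-V/def2-TZVP//B3LYP-D3(BJ)/def2-SVP in the gas phase, in electronic energy, between the minima at the two ends of the path. And how high is the pass? The climb comes out as a 20.3 kcal/mol barrier at ωB97M-V/def2-TZVP//B3LYP-D3(BJ)/def2-SVP in the gas phase, in electronic energy, above the minimum at the reactant end of the path. The blind forecast of 28.0 kcal/mol for the barrier in electronic energy above the minimum at the reactant end of the path at ωB97M-V/def2-TZVP//B3LYP-D3(BJ)/def2-SVP in the gas phase lies 7.7 kcal/mol over the calculated value.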